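`N#CC[C@:1]1(c2ccccc2)[CH2:5][C:8](=O)[O:9]1`

What becomes of the bonds C5-C8, C1-O9, C1-C5 and O9-C8 in `N#CC[C@:1]1(c2ccccc2)[CH2:5][C:8](=O)[O:9]1>>N#CC[C:1](c1ccccc1)=[CH2:5].O=[C:8]=[O:9]`? The step drawn here, read from left to right, is a loss of carbon dioxide from a beta-lactone ([2+2] cycloreversion to an alkene).

Which molecules stand on each side? The left side holds one molecule, the beta-lactone, and its ring has four members. The right side holds two molecules: the alkene `C=C(CC#N)c1ccccc1` and carbon dioxide `O=C=O`.

How is the ring joined? C1 is bonded to O9 and to C5. C5 is bonded to C8, the carbonyl carbon, and C8 is bonded to O9.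

Which bonds are gone on the product side? C5-C8 breaks, and C1-O9 breaks. The molecule comes apart at these two bonds into a piece holding C1 and C5 and a piece holding C8 and O9.

What is new on the product side? C1-C5 rises to a double bond, the one of the alkene. O9-C8 rises to a double bond, and the carbonyl oxygen on C8 supplies the other oxygen of carbon dioxide.

What sits at the reacting atoms? C1 carries a phenyl group and a cyanomethyl group, and it is drawn as a stereocentre. The alkene on the right has no stereocentre. C5 carries two hydrogens and ends as the methylene end of the alkene. C8 carries no hydrogen.

Each reaction energy is taken between the separate, relaxed molecules of the two sides; one set of geometries, optimised at B3LYP-D3(BJ)/def2-SVP, serves both levels; all energies are electronic energies in the gas phase. From B3LYP-D3(BJ)/def2-SVP to ωB97M-V/def2-TZVP this step's reaction energy goes from -8.8 kcal/mol to -7.8 kcal/mol; the shift is +1.0 kcal/mol. Among the 172 steps counted for this class, shifts run from +0.3 kcal/mol to +1.7 kcal/mol in eight cases of ten, with a median of +1.2 kcal/mol; among those counted, this step lies inside that span. Given a further step of the class, add 1.2 kcal/mol to the value at B3LYP-D3(BJ)/def2-SVP, and the result estimates that step's reaction energy at ωB97M-V/def2-TZVP, give or take 0.9 kcal/mol, that span's farthest reach from its median; the margin is on the shift between the two levels alone, not on how accurate either level is. Worked on this step, -8.8 kcal/mol plus 1.2 kcal/mol makes -7.6 kcal/mol; the calculation at ωB97M-V/def2-TZVP has -7.8 kcal/mol; the difference, 0.2 kcal/mol, is inside the margin.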